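`c1ccc([C:2]#[N+:9][S-:8])cc1.c1cc([CH:7]=[CH2:5])cs1`

The question is what "the barrier" of this step amounts to, and which numbers can be quoted for one and the same saddle point.

The structures come first. A phenyl ring sits on C2, which is triple-bonded to N9; N9 carries S8, and the drawing places a positive charge on N9 and a negative charge on S8. In the other molecule a thiophene ring sits on C7, which is double-bonded to C5, a methylene end. The step as drawn is `c1ccc([C:2]#[N+:9][S-:8])cc1.c1cc([CH:7]=[CH2:5])cs1>>c1ccc([C:2]2=[N:9][S:8][CH2:5][C@H:7]2c2ccsc2)cc1`. The step drawn here, read from left to right, is a 1,3-dipolar cycloaddition of a nitrile sulfide to an alkene.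

The bonds C2-C7 and S8-C5 form. C7-C5 drops to a single bond, and C2-N9 stands as a double bond in the product as drawn. The product holds a five-membered ring made of three carbons, one nitrogen and one sulfur.

Two questions are open. How high does the saddle point lie above the two starting molecules? And how far does that height move from one kind of energy to the next?

The answer needs a convention. Unless something else is named, an energy here is an electronic energy at ωB97M-V/def2-TZVP on geometries from B3LYP-D3(BJ)/def2-SVP in the gas phase and a barrier is counted from the separated molecules. For this step the calculation gives a 6.6 kcal/mol barrier at ωB97M-V/def2-TZVP//B3LYP-D3(BJ)/def2-SVP in the gas phase, in electronic energy, above the separated molecules.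

The first term to bring in is zero-point energy. Zero-point energy is the vibrational energy that a molecule keeps even in its lowest quantum state. Including it, the calculation arrives at a 7.3 kcal/mol barrier at ωB97M-V/def2-TZVP//B3LYP-D3(BJ)/def2-SVP in the gas phase, in electronic energy with zero-point energy, above the separated molecules. Seen as a shift, at B3LYP-D3(BJ)/def2-SVP in the gas phase, electronic energy with zero-point energy in place of electronic energy moves the barrier, counted from the separated molecules, by 0.7 kcal/mol: the two values count as about the same.

Enthalpy is the next kind, and it comes to a 6.9 kcal/mol barrier at ωB97M-V/def2-TZVP//B3LYP-D3(BJ)/def2-SVP in the gas phase, in enthalpy, above the separated molecules. As for its shift, at B3LYP-D3(BJ)/def2-SVP in the gas phase, enthalpy in place of electronic energy moves the barrier, counted from the separated molecules, by 0.3 kcal/mol: the two values count as about the same.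

Now comes free energy with harmonic vibrations, and this saddle point then has a 20.2 kcal/mol barrier at ωB97M-V/def2-TZVP//B3LYP-D3(BJ)/def2-SVP in the gas phase, in free energy (harmonic, 1 atm), above the separated molecules. At B3LYP-D3(BJ)/def2-SVP in the gas phase, free energy (harmonic, 1 atm) in place of electronic energy raises the barrier, counted from the separated molecules, by 13.6 kcal/mol.

Next the low modes are treated after Grimme, which gives a 21.2 kcal/mol barrier at ωB97M-V/def2-TZVP//B3LYP-D3(BJ)/def2-SVP in the gas phase, in free energy (low modes after Grimme, 1 atm), above the separated molecules. At B3LYP-D3(BJ)/def2-SVP in the gas phase, free energy (low modes after Grimme, 1 atm) in place of electronic energy raises the barrier, counted from the separated molecules, by 14.6 kcal/mol.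

The remaining choice is the standard state. With harmonic vibrations, the calculation finds an 18.3 kcal/mol barrier at ωB97M-V/def2-TZVP//B3LYP-D3(BJ)/def2-SVP in the gas phase, in free energy (harmonic, 1 M), above the separated molecules. At B3LYP-D3(BJ)/def2-SVP in the gas phase, free energy (harmonic, 1 M) in place of electronic energy raises the barrier, counted from the separated molecules, by 11.7 kcal/mol. With the low modes after Grimme, the saddle point has a 19.3 kcal/mol barrier at ωB97M-V/def2-TZVP//B3LYP-D3(BJ)/def2-SVP in the gas phase, in free energy (low modes after Grimme, 1 M), above the separated molecules. At B3LYP-D3(BJ)/def2-SVP in the gas phase, free energy (low modes after Grimme, 1 M) in place of electronic energy raises the barrier, counted from the separated molecules, by 12.7 kcal/mol.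

Where does the step lead? The step shows a -29.9 kcal/mol reaction energy at B3LYP-D3(BJ)/def2-SVP in the gas phase, in electronic energy, between the minima at the two ends of the path. The calculation gives a -40.6 kcal/mol reaction energy at ωB97M-V/def2-TZVP//B3LYP-D3(BJ)/def2-SVP in the gas phase, in electronic energy, between the minima at the two ends of the path.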